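The bonds to be made in `C/[CH:8]=[S+:1]/[O-:9].CO[CH:4]=[CH2:3]>>CO[C@@H:4]1[O:9][S:1][C@H:8](C)[CH2:3]1` are C8-C3 and O9-C4. As drawn, from left to right, this step is a 1,3-dipolar cycloaddition of a sulfine (a thiocarbonyl oxide) to an alkene. This sulfine has two forms, and this step starts from the one with the larger group on carbon across from the oxygen; its barrier and reaction energy count from that form alone. The sulfine `C/[CH:8]=[S+:1]/[O-:9]` has C8 doubly bonded to S1, which carries a formal positive charge and is singly bonded to O9, the atom with the formal negative charge. C8 bears a methyl group and a hydrogen. The alkene `[CH2:3]=[CH:4]OC` has a methylene end at C3, while C4 bears a hydrogen and the methoxy group. C8-S1 drops to a single bond, and C3-C4 drops to a single bond. The product `CO[C@H:4]1[CH2:3][C@@H:8](C)[S:1][O:9]1` is an uncharged five-membered ring of C3, C4, O9, S1 and C8, with S1 singly bonded to O9 and C8, and with a defined configuration at C4 and C8. In this class two molecules meet at the saddle point; its barriers here are measured from the separated molecules, at B3LYP-D3(BJ)/def2-SVP, gas phase, on that level's own geometries and harmonic frequencies. Vibrations keep half a quantum each even at absolute zero: the zero-point energy; its change on the way to the saddle point goes into the barrier. This step's barrier is 3.6 kcal/mol in electronic energy and 5.1 kcal/mol with zero-point energy: a correction of +1.5 kcal/mol. Over 491 counted steps of the class: a median correction of +1.5 kcal/mol, +1.3 kcal/mol to +1.8 kcal/mol for four in five; this step's correction lies inside that range. An estimate for a further step of the class: its electronic barrier and 1.5 kcal/mol on top, give or take 0.3 kcal/mol; at least four counted steps in five bear that out. For this step the sum is 5.1 kcal/mol, the computed barrier 5.1 kcal/mol: a gap of 0.0 kcal/mol, inside the margin. Oxidised sulfur needs a larger basis than def2-SVP. This step's electronic barrier is better taken from ωB97M-V/def2-TZVP, which on the same geometries gives 14.5 kcal/mol.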